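In the reaction as drawn, `[CH:9]#[N+:4][CH2-:7].Fc1c(F)c(F)c([C:6]#[CH:3])c(F)c1F>>Fc1c(F)c(F)c([C:6]2=[CH:3][CH2:7][N:4]=[CH:9]2)c(F)c1F`, a pentafluorophenyl ring sits on C6 of the alkyne and one hydrogen sits on its partner C3, while one hydrogen sits on C9 of the nitrile ylide and two hydrogens sit on C7. As drawn, from left to right, this step is a 1,3-dipolar cycloaddition of a nitrile ylide to an alkyne. The left side holds two molecules. One is the ylide, a chain of three heavy atoms in which C9 is joined to N4 by a triple bond and N4 is joined to C7 by a single bond; the drawing gives N4 a formal positive charge and C7 a formal negative charge. The other is the alkyne, with a triple bond between C6 and C3; its six-membered ring carries five fluorine atoms, one on each ring carbon apart from the carbon attached to C6. The right side holds one molecule, drawn with no formal charges. There C9-C6 is a new bond, joining the triply bonded carbon of the ylide to the alkyne carbon that bears the pentafluorophenyl ring, and C7-C3 is a new bond, joining the methylene end of the ylide to the alkyne carbon that bears hydrogen. These two bonds close a five-membered ring of four carbon atoms and one nitrogen atom. No bond of the left side is gone outright: C6-C3, drawn triple there, is drawn double in the product, and the carbon-nitrogen link at C9, drawn triple there too, is drawn double as well. C7 is the one ring carbon with no double bond.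

Electronic energies in the gas phase are used throughout; the two levels differ in how the energy is computed, not in the structures: the geometries are those of B3LYP-D3(BJ)/def2-SVP; a reaction energy is the difference between the separate, relaxed molecules of the two sides. At B3LYP-D3(BJ)/def2-SVP this step's reaction energy is -93.8 kcal/mol; at ωB97M-V/def2-TZVP it is -96.6 kcal/mol; that is a shift of -2.8 kcal/mol. Over 296 counted steps of this class, the same change of level shifts the reaction energy by -2.9 kcal/mol in the median, by -4.5 kcal/mol to -2.2 kcal/mol in eight of ten; this step, one of those counted, lies inside that span. On a further step of the class, take 2.9 kcal/mol off its reaction energy at B3LYP-D3(BJ)/def2-SVP to estimate the one at ωB97M-V/def2-TZVP, with a margin of 1.6 kcal/mol, as far as that span reaches from the median; that margin is on the change of level alone. Worked on this step, -93.8 kcal/mol less 2.9 kcal/mol makes -96.7 kcal/mol, where ωB97M-V/def2-TZVP gives -96.6 kcal/mol; the two values lie 0.1 kcal/mol apart, inside the margin.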